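Let us begin with what surrounds the reacting atoms in `C([C@H](CC(C)C)c1cc(-c2ccc(cc2)C(F)(F)F)cc([c:8]1)N(C(=O)c1cc(F)cc(F)c1)C[CH:2]=[CH2:6])(O)=O>>C(C[C@@H](C(=O)O)c1cc(-c2ccc(C(F)(F)F)cc2)cc2N(C(=O)c3cc(cc(c3)F)F)C[CH:2][CH2:6][c:8]21)(C)C`. C8 is the ring carbon that carries the radical. One of its ring neighbours bears the amide nitrogen, and the other bears the side chain with the carboxylic acid. That nitrogen also carries a difluorobenzoyl group and the allyl group. C6 is the terminal methylene carbon of the allyl group, and C2 is its inner alkene carbon. Between the two sides, C6-C8 forms and C6-C2 becomes a single bond, and the product is drawn with its radical on C2.

The drawing shows an attack of an aryl radical on an allyl group that closes a six-membered ring.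

What should this cost? The forecaster reasoned that addition of so reactive a radical to a terminal alkene carbon would be intrinsically easy. It expected the main penalty to come from the short tether. The forecaster argued that the difluorobenzoyl group would have to twist to let the allyl group reach the radical. The forecaster judged that ring constraint should pull the forming bond slightly shorter than in an open addition.

How far apart are the two carbons at the transition state? The optimised structure shows C6-C8 at 2.35 Å at the saddle point and C6-C8 at 1.51 Å at the product end of the path. The blind forecast of 2.30 Å for C6-C8 in the transition structure lay 0.05 Å too short. The alkene bond shows a C6-C2 distance of 1.32 Å at the reactant end of the path, C6-C2 at 1.34 Å at the saddle point and C6-C2 at 1.49 Å at the product end of the path.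

Now the height of the step. For this question, numbers mean gas-phase electronic energy, counted from the minimum on the reactant side. Both energies and geometries were produced by OrbMol v2 (a neural network potential). We arrive at a barrier of 4.0 kcal/mol. The blind forecast of 8.0 kcal/mol for the barrier came out 4.0 kcal/mol too high. The step as a whole comes to a reaction energy of -38.6 kcal/mol, between the minima at either end. The path started from one initial conformer. The potential was trained to match ωB97M-V/def2-TZVPD.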